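Which bonds form and break in the step `[CoH:3]<-1(<-[P:1](c2ccccc2)(C)C)(<-[C-]#[O+])(<-[C-]#[O+])<-[CH:4](C[C@H]2COC3(C=CC(C=C3)=O)N(C(C)C)C2=O)=[CH2:5]1>>[Co:3](<-[C-]#[O+])([C@H:4]([CH3:5])C[C@H]1COC2(C=CC(C=C2)=O)N(C1=O)C(C)C)(<-[C-]#[O+])<-[P:1](c1ccccc1)(C)C`? C5-H3 forms, and Co3-H3 and Co3-C5 pass into an agostic contact. The step is a hydride shift from cobalt to the end carbon of a bound alkene. What sits on the metal? The ligands on Co3 at the start include dimethylphenylphosphine and two carbon monoxide ligands. The metal also holds H3 and the alkene of C4 and C5, and a methylene link joins C4 to a six-membered, oxygen-containing lactam ring, which carries an isopropyl group on nitrogen and a spiro cyclohexadienone. The source of energies and structures is a neural network potential, OrbMol v2; OrbMol v2 imitates ωB97M-V/def2-TZVPD, and a small network taught at that level on similar steps corrected energies and geometries alike. What does the end of the step hold that its formula hides? The drawing leaves it out, but at the end H3 and C5 are still held by Co3, an agostic contact.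

The forecaster was given the structures, the type of step, the method and a remark on the start, and no number. The forecaster read the start as an electron-saturated hydride, with the alkene lying in the plane of the carbon monoxide ligands. It reasoned that the alkene had to turn about the metal-alkene axis before any hydrogen moved, and that this turn gave up back-donation from the filled metal orbitals and paid part of the barrier. It judged that the strong phosphine donor pushed electron density onto the hydride and weakened Co3-H3, which helped the transfer. It also reasoned that the same phosphine enriched the metal and held the alkene firmly, while placing the metal on substituted C4 brought the ring-bearing chain toward the phosphine, and it settled on a moderate barrier. For the electron-poor secondary alkyl, the forecaster judged that the new C5-H3 and Co3-C4 bonds repaid the lost bonding, helped by a side-on contact from a neighbouring carbon-hydrogen bond and perhaps by weak contacts from the ring's carbonyl groups. It expected a step close to thermoneutral, slightly uphill from the crowded branched alkyl. It expected an early-to-central saddle point, with Co3-H3 stretched only a little and C5-H3 still long.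

What did the calculation find? The scale is gas-phase electronic energy, from the starting minimum. The step passes through a saddle point 7.6 kcal/mol above the start. The barrier rests on a single starting conformer. On the barrier the forecaster said 12.0 kcal/mol, which is 4.4 kcal/mol too high. The end lies 1.2 kcal/mol above the start. For the end minus the start the guess was 2.0 kcal/mol, 0.8 kcal/mol too high. The same profile contains a barrier that comes to 6.4 kcal/mol for the way back.

How far has the hydrogen travelled at the saddle point? C5-H3 runs from 1.64 Å at the transition state to 1.17 Å after the step. On C5-H3 at the saddle point the forecaster said 1.70 Å, which is 0.06 Å too long. Co3-H3 measures 1.49 Å at the transition state, against 1.46 Å before the step and 1.75 Å after the step. For Co3-H3 in the transition structure the forecast came to 1.50 Å, 0.01 Å too long. How does the metal's hold on the carbons respond? Co3-C5 is 2.07 Å before the step, 2.11 Å in the transition state and 2.21 Å after the step. Co3-C4 moves from 2.08 Å at the saddle point to 1.96 Å after the step, and C4-C5 is 1.40 Å at the saddle point, against 1.39 Å before the step and 1.50 Å after the step. What happens at the phosphine? Co3-P1 goes from 2.21 Å through 2.16 Å in the transition structure to 2.15 Å. On Co3, P1 starts opposite H3, and at the end it stands beside H3. How does the alkene begin its motion? At the start the alkene lies across the line from Co3 to H3, so its turn is part of the climb. The angle C4-Co3-H3 measures 87° at the transition state.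

Which conditions frame these results? The complex was computed as a singlet at all three points. The electronic energies include no zero-point energy, while a hydrogen moves in this step. Forms with the ligands rearranged were not computed, and no other reactive group of the molecule was tested. Which carbon ends on cobalt was set by the drawing and not found by the calculation.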